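How far apart do two kinds of calculation put the barrier of this step, and what do I allow for on a next step of its kind?

Start with the drawing, `O=[CH2:8].N[N:1]=[C:7]=O>>N[N:1]([CH:7]=O)[CH:8]=O`, and with what sits at the reacting atoms. In formaldehyde, C8 carries a doubly bonded oxygen, H8 and a second hydrogen. In the amino isocyanate, N1 carries an amino group and a double bond to C7, and C7 carries a doubly bonded oxygen beside that double bond.

A class here gathers steps in which the same bonds change; in this step a carbon-hydrogen bond forms, a carbon-nitrogen bond forms, a carbon-hydrogen bond breaks and a carbon-nitrogen double bond becomes a single bond; its fellow members are steps that start from two molecules, from a public data set, recomputed here. The class takes in which changing bonds share an atom and leaves out all else in a structure; in size the members go up to 9 non-hydrogen atoms.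

Take the hydrogen H8: the C8-H8 bond breaks and the C7-H8 bond forms, which carries H8 from the formaldehyde carbon to the isocyanate carbon. Take the nitrogen N1: the N1-C8 bond forms, joining the two molecules, and N1-C7 drops to a single bond. At the saddle point the reacting atoms N1, C7, H8 and C8 form a ring of four atoms. In the product, `N[N:1]([CH:7]=O)[CH:8]=O`, N1 bears the amino group and two formyl groups, one built on C7 with its new hydrogen (the former H8), one built on C8.

Barriers from the separated molecules, in electronic energy, in the gas phase, on geometries optimised at B3LYP-D3(BJ)/def2-SVP. -2.9 kcal/mol: by so much this step's barrier moves from B3LYP/def2-SVP, 35.2 kcal/mol, to B3LYP-D3(BJ)/def2-SVP, 32.3 kcal/mol. Its class, 32 steps computed alike, has a median of -4.7 kcal/mol for that change, with eight of ten from -5.8 kcal/mol to -3.5 kcal/mol: this step lies over the upper end of that span. For a next step of this class computed alike, add the class's median to its barrier at B3LYP/def2-SVP and allow 1.2 kcal/mol either way for the barrier at B3LYP-D3(BJ)/def2-SVP: in the class itself that held for eight of ten or more of the steps. This step's own barriers, 35.2 kcal/mol at B3LYP/def2-SVP and 32.3 kcal/mol at B3LYP-D3(BJ)/def2-SVP, differ by 2.9 kcal/mol; adding the median gives 30.5 kcal/mol and leaves 1.8 kcal/mol: outside the allowance. The 32 steps counted include this step.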